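`FC(F)[C@@H:2]1[CH:5]=[CH:7][CH2:3]1>>FC(F)/[CH:2]=[CH:5]/[CH:7]=[CH2:3]`

`CC(C)(C)O[C@H:2]1[CH:5]=[CH:7][CH2:3]1>>CC(C)(C)O/[CH:2]=[CH:5]/[CH:7]=[CH2:3]`

Read from left to right, both reactions drawn here are of one class: each is an electrocyclic ring opening of a cyclobutene.

The single change in constitution between the two structures is the group on C2: a difluoromethyl group in the difluoromethyl member, a tert-butoxy group, bound through its oxygen, in the tert-butoxy member. Everything else in the drawings is the same, except that the two reactants are drawn with opposite configurations at C2, which does not affect the barriers. Each reactant has a four-membered carbon ring running C2, C5, C7, C3, with a double bond at C5-C7, a methylene at C3, and one hydrogen and the group on C2. In both reactions C2-C3 breaks, and no new pair of atoms is joined. C2-C5 rises to a double bond, C7-C3 rises to a double bond, and C5-C7 drops to a single bond. The changed group sits directly on C2, one end of the breaking bond. Each product is an open-chain diene, C2, C5, C7, C3 in a row, with a methylene end at C3, the group at the C2 end, and the C2-C5 double bond drawn trans.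

A barrier means, for both members, the height above the reactant at its lowest located minimum; every barrier below is an electronic energy in the gas phase; a gap is called only where it is larger than 1.0 kcal/mol; one set of geometries, from B3LYP-D3(BJ)/def2-SVP, serves both levels.

At B3LYP/def2-SVP the barrier is 35.8 kcal/mol for the difluoromethyl member and 23.3 kcal/mol for the tert-butoxy member: the two lie 12.5 kcal/mol apart, and the tert-butoxy member has the lower barrier.

The difluoromethyl member's barrier stands at 35.7 kcal/mol and the tert-butoxy member's at 23.4 kcal/mol at B3LYP-D3(BJ)/def2-SVP; the gap is 12.3 kcal/mol, and the lower barrier is the tert-butoxy member's.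

The barriers move by -0.1 kcal/mol for the difluoromethyl member and by +0.1 kcal/mol for the tert-butoxy member between B3LYP/def2-SVP and B3LYP-D3(BJ)/def2-SVP; the tert-butoxy member's barrier less the difluoromethyl member's makes a gap of -12.5 kcal/mol before the change and of -12.3 kcal/mol after, a move of 0.2 kcal/mol.

For the 177 pairs counted in this class, which 120 reactions make up, by size, the median move is 0.7 kcal/mol for a barrier and 0.1 kcal/mol for a gap, and eight gaps of ten move by 0.8 kcal/mol or less; where the gap is called at B3LYP/def2-SVP, in 113 pairs, the order holds at B3LYP-D3(BJ)/def2-SVP in 107, turns in none and is too close to call in 6; this pair is one of those counted.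

Where a further pair of the class comes in, the estimate of the gap at B3LYP-D3(BJ)/def2-SVP is the gap at B3LYP/def2-SVP, to within 0.8 kcal/mol in eight cases of ten; a single barrier is another matter: its median move, 0.7 kcal/mol, is at least twice the gap's, 0.1 kcal/mol; the 0.8 kcal/mol comes from the spread of the gaps' moves and holds nothing of the error of either level.

This pair's own move of the gap, 0.2 kcal/mol, lies within the 0.8 kcal/mol of eight in ten; the order of the two holds, with the tert-butoxy member the lower at B3LYP/def2-SVP as at B3LYP-D3(BJ)/def2-SVP.

How often such an estimate holds was counted on some computed cases of the class; for further cases it may hold less often.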